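`CC[C:8]#[N+:9][CH2-:2].COC[CH:4]=[CH2:1]`

Let us start at the board with the bonds. C8-C1 forms and C2-C4 forms, and these are the new bonds of the step. We have `CC[C:8]#[N+:9][CH2-:2]` on the left and `COC[CH:4]=[CH2:1]` on the right. In the left one, C2 is a methylene end that carries a formal negative charge, N9 next to it carries the formal positive charge, and C8 is triply bonded to N9 and bears an ethyl group. In the right one, C1 is the terminal methylene of the alkene, and C4 bears the methoxymethyl group. C1-C4 drops to a single bond in the product. The outcome is `CC[C:8]1=[N:9][CH2:2][C@@H:4](COC)[CH2:1]1`. As drawn, that molecule holds a five-membered ring with a double bond between carbon and nitrogen, and the formal charges are gone.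

Now we write our questions beside the drawing. How high does the saddle point stand? And when we say "the barrier" of this one saddle point, which number do we mean?

We write our convention on the board: energies are given in electronic energy at ωB97M-V/def2-TZVP//B3LYP-D3(BJ)/def2-SVP in the gas phase, unless something else is named, and a barrier is counted from the separated molecules. Under that convention the calculation finds a barrier of 6.0 kcal/mol in electronic energy above the separated molecules at ωB97M-V/def2-TZVP//B3LYP-D3(BJ)/def2-SVP in the gas phase.

What do we get when we keep every geometry and change only the level? Side by side, with the saddle point and the minima on both sides kept as optimised at B3LYP-D3(BJ)/def2-SVP, the barrier in electronic energy above the separated molecules in the gas phase comes to 2.5 kcal/mol at B3LYP-D3(BJ)/def2-SVP, 4.9 kcal/mol at M06-2X/6-311+G(d,p), 6.1 kcal/mol at M06-2X/def2-TZVP, 1.6 kcal/mol at PBE0-D3(BJ)/def2-SVP and 6.0 kcal/mol at ωB97M-V/def2-TZVP.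

Next we take each level against the one that made the geometries. We begin here: set against B3LYP-D3(BJ)/def2-SVP, PBE0-D3(BJ)/def2-SVP//B3LYP-D3(BJ)/def2-SVP moves the barrier, counted from the separated molecules, by 0.9 kcal/mol, which counts as about the same, both in electronic energy in the gas phase. Two levels remain on our board. In the one case, set against B3LYP-D3(BJ)/def2-SVP, M06-2X/6-311+G(d,p)//B3LYP-D3(BJ)/def2-SVP raises the barrier, counted from the separated molecules, by 2.4 kcal/mol, both in electronic energy in the gas phase. In the other case, set against B3LYP-D3(BJ)/def2-SVP, M06-2X/def2-TZVP//B3LYP-D3(BJ)/def2-SVP raises the barrier, counted from the separated molecules, by 3.6 kcal/mol, both in electronic energy in the gas phase.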